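Read from the structures as drawn, the step `C[CH2:4][C:8](=O)O.N/[CH:7]=[CH:9]\O>>C[CH2:4][CH:7](N)[CH:9](O)[C:8](=O)O` joins a carboxylic acid to an alkene that carries a heteroatom group at each end. One partner, `C[CH2:4][C:8](=O)O`, is propanoic acid. Its C4 is a methylene carbon that bears a methyl group and is bonded to C8, the carbon of the carboxylic acid group, which carries a carbonyl oxygen and a hydroxyl group. The other partner, `N/[CH:7]=[CH:9]\O`, has two carbons, C7 and C9, joined by a double bond. C7 bears an amino group and one hydrogen, and C9 bears a hydroxyl group and one hydrogen; neither alkene carbon carries a carbon substituent. Its class: steps of two public data sets, computed anew, in which bonds between the same elements form, break and change their order in the same pattern.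

The C4-C8 bond breaks, which parts the methylene carbon from the carboxylic acid carbon. The C4-C7 bond forms, joining that methylene carbon to the carbon with the amino group. The C8-C9 bond forms, joining the carboxylic acid carbon to the carbon with the hydroxyl group. The C9-C7 bond drops to a single bond. No hydrogen changes its place in the step as drawn, and the amino group, the hydroxyl group on C9 and the oxygens on C8 stay where they stand. At the saddle point the reacting atoms C4, C7, C9 and C8 form a ring of four atoms. The product `C[CH2:4][CH:7](N)[CH:9](O)[C:8](=O)O` has an unbranched chain of five carbons: C7 now bears the amino group, one hydrogen and the ethyl group built on C4, while C9 bears the hydroxyl group, one hydrogen and the carboxylic acid group.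

Gas phase, electronic energies, barriers from the separated molecules; the geometries come from B3LYP-D3(BJ)/def2-SVP. From M06-2X/def2-TZVP to ωB97M-V/def2-TZVP this step's barrier goes from 57.0 kcal/mol to 56.3 kcal/mol: by -0.7 kcal/mol. The class's own record, 189 steps computed alike: a median move of +0.1 kcal/mol, eight of ten from -1.0 kcal/mol to +1.5 kcal/mol: this step lies inside that span. Between M06-2X/def2-TZVP and ωB97M-V/def2-TZVP the class's median move is small, +0.1 kcal/mol: on a next step of this class computed alike it is the allowance that counts: 1.4 kcal/mol around the barrier at M06-2X/def2-TZVP with the median added, as in eight of ten or more of these steps. For this step too the sum came within the allowance: 57.1 kcal/mol, 0.8 kcal/mol from its barrier at ωB97M-V/def2-TZVP; taken as it is, the barrier at M06-2X/def2-TZVP misses that at ωB97M-V/def2-TZVP by 0.7 kcal/mol; this step is itself among the 189 steps counted.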